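In `C1CC1[C:6]([O:1][CH2:4][CH:7]=[CH2:5])=[S:8]` the carbon C6 carries a cyclopropane ring, a double bond to the sulfur S8 and a single bond to the oxygen O1. O1 bears an allyl group, which runs from the methylene carbon C4 through the methine carbon C7 to the terminal methylene carbon C5, with the double bond between C7 and C5. The other side of the reaction is `C1CC1[C:6](=[O:1])[S:8][CH2:5][CH:7]=[CH2:4]`. The step drawn here, read from left to right, is a concerted [3,3] rearrangement of an O-allylic thiono compound to the S-allylic thiolo compound. The S8-C5 bond forms, and the allyl group now stands on sulfur through C5. The O1-C4 bond breaks, and C4 becomes the new terminal methylene carbon. C6-O1 rises to a double bond, which gives C6 a carbonyl oxygen, and S8-C6 drops to a single bond. C4-C7 rises to a double bond, and C7-C5 drops to a single bond. At the saddle point the reacting atoms form a ring of six atoms, in a boat shape. Both barriers count from the reactant at its lowest located minimum, at B3LYP-D3(BJ)/def2-SVP, with geometries and harmonic frequencies of that level, as an ideal gas at 298.15 K and 1 atm; in this class one molecule passes through the saddle point. The Gibbs free energy of activation is the electronic barrier plus the changes in zero-point energy and thermal enthalpy, plus the entropy term, which is minus the temperature times the change in entropy. This step's barrier: 28.0 kcal/mol in electronic energy, 27.2 kcal/mol in free energy; the correction is -0.8 kcal/mol. Over 236 counted steps of the class: a median correction of -0.9 kcal/mol, -1.6 kcal/mol to -0.1 kcal/mol for four in five; this step's correction lies inside that range. A margin of 0.8 kcal/mol around the electronic barrier less 0.9 kcal/mol took in at least four in five of these steps: keep it for a further step. Applied here the rule yields 27.1 kcal/mol, the calculation 27.2 kcal/mol; that leaves 0.1 kcal/mol, which is inside the margin.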